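`C=C/[CH:8]=[N+:1](\C)[CH2-:4].C/[CH:2]=[CH:5]/OC(F)(F)F`

Student: When the vinyl group on C8 of the dipole is swapped for a methyl group, what happens to the barrier and to the transition state?

Tutor: Let us take it slowly and begin with the drawn reaction of the vinyl member, `C=C/[CH:8]=[N+:1](\C)[CH2-:4].C/[CH:2]=[CH:5]/OC(F)(F)F>>C=C[C@H:8]1[N:1](C)[CH2:4][C@H:2](C)[C@H:5]1OC(F)(F)F`. In the methyl member the alkene `C/C=C/OC(F)(F)F` stays as it is, and the dipole becomes `[CH2-]/[N+](C)=C/C`.

Now read the atoms. N1 is the middle atom of the dipole, with C8 on one side and the methylene end C4 on the other. On the alkene, C2 carries a methyl group and C5 carries the trifluoromethoxy group. Two bonds form, C8-C5 and C4-C2, and a five-membered ring closes through N1. C8-N1 and C5-C2 each drop to a single bond.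

The group you changed sits on C8, an atom that gains a bond in this step. C4 stands two bonds away from C8, across N1. That leaves some open questions. What does the swap do to the barrier? How long is each new bond at the transition state? What charge sits on the reacting atoms?

The barrier comes first, and it needs its ground rules: the level is ωB97M-V/def2-TZVP//B3LYP-D3(BJ)/def2-SVP in the gas phase, the energies are given in electronic energy and a barrier is counted from the separated molecules, unless something else is named. In the calculation, from the vinyl member to the methyl member the barrier in electronic energy above the separated molecules at ωB97M-V/def2-TZVP//B3LYP-D3(BJ)/def2-SVP in the gas phase goes down by 4.0 kcal/mol, from -0.4 kcal/mol to -4.4 kcal/mol.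

Next come the transition states. Begin at C8, where the change was made, and ask about the distance to C5. Here C8-C5 at the transition state of the vinyl member, 2.41 Å, is shorter than that bond at the transition state of the methyl member, 2.51 Å. Then go to the other end of the dipole and ask the same about C4 and C2. There C4-C2 at the transition state of the methyl member, 2.55 Å, is longer than that bond at the transition state of the vinyl member, 2.38 Å.

How evenly do the two bonds change within each member? For that, and for the charges, we need the definitions: by bond order is meant the Wiberg bond order in the IAO basis, by charge the IAO charge, at B3LYP-D3(BJ)/def2-SVP. In the calculation, at the transition state of the vinyl member, C4-C2 and C8-C5 are about equally far along, and at the transition state of the methyl member, C4-C2 and C8-C5 are about equally far along. As for the position on the path, the transition state is early in both members.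

Where does the step end? For the finished ring, the calculation has it that the reaction energy in electronic energy between the separate, relaxed molecules of the two sides at ωB97M-V/def2-TZVP//B3LYP-D3(BJ)/def2-SVP in the gas phase for the methyl member, -79.5 kcal/mol, is lower than that for the vinyl member, -70.5 kcal/mol.

Now look at the charges, starting with the alkene carbons. Here the two members are about the same in the charge on C5 and the charge on C2, all at the transition state. What about the methylene end of the dipole? At that atom, the charge on C4 at the transition state of the vinyl member, -0.27 e, is more positive than that at the transition state of the methyl member, -0.33 e.

Which of these two charges goes with the lower barrier?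

In this pair the lower barrier in electronic energy above the separated molecules at ωB97M-V/def2-TZVP//B3LYP-D3(BJ)/def2-SVP in the gas phase goes with the more negative charge on C4 at the transition state.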